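`O=[C:3]1[CH2:1][CH2:4][N:6]1c1ccc(Cl)cc1`

The bonds to find are C1-C3 and C4-N6, in the reaction `O=[C:3]1[CH2:1][CH2:4][N:6]1c1ccc(Cl)cc1>>O=[C:3]=[N:6]c1ccc(Cl)cc1.[CH2:1]=[CH2:4]`. As drawn, from left to right, this step is a [2+2] cycloreversion of a beta-lactam to an alkene and an isocyanate. The reactant is the beta-lactam `O=[C:3]1[CH2:1][CH2:4][N:6]1c1ccc(Cl)cc1`, and it holds a four-membered ring. In that ring the carbonyl carbon C3 is bonded to the methylene carbon C1, C1 to the methylene carbon C4, C4 to the nitrogen N6, and N6 back to C3. Outside the ring, N6 carries a chlorophenyl group with its chlorine para to N6, C3 carries the carbonyl oxygen, and C1 and C4 carry two hydrogens each. The C1-C3 bond breaks, parting a methylene carbon from the carbonyl carbon. The C4-N6 bond breaks, parting the other methylene carbon from the nitrogen. The C1-C4 bond rises to a double bond. The two methylene carbons make up the alkene `[CH2:1]=[CH2:4]`, a molecule of two carbons and four hydrogens. The N6-C3 bond rises to a double bond. The second product is the isocyanate `O=[C:3]=[N:6]c1ccc(Cl)cc1`, in which C3 has two double bonds, one to oxygen and one to N6, and N6 has two partners, C3 and the chlorophenyl group. The product side holds no bond between atoms that are unbonded in the reactant. Both levels are run on one set of geometries, from B3LYP-D3(BJ)/def2-SVP; all energies are electronic energies in the gas phase; by reaction energy is meant the difference between the separate, relaxed molecules of the two sides. At M06-2X/def2-TZVP this step's reaction energy is 19.1 kcal/mol; at ωB97M-V/def2-TZVP it is 20.7 kcal/mol: the reaction energy shifts by +1.6 kcal/mol. In this class, with 46 steps counted, the median shift is +2.5 kcal/mol and eight of ten fall between +1.6 kcal/mol and +3.2 kcal/mol; this step is among those counted and lies at the lower end of that span. For a further step in this class, the class's rule gives that step's reaction energy at ωB97M-V/def2-TZVP as the one at M06-2X/def2-TZVP plus 2.5 kcal/mol, with a margin of 0.9 kcal/mol, that span's farthest reach from its median; it is the shift's spread that the margin measures: how near either level comes to the true value is another matter. For this step the rule yields 19.1 kcal/mol plus 2.5 kcal/mol, that is 21.6 kcal/mol; the calculation at ωB97M-V/def2-TZVP has 20.7 kcal/mol; the two values lie 0.9 kcal/mol apart, inside the margin.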